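`CC(C)(C)[C:3]1=[CH:7][C@H:11]2[N:9]=[N:8][C@:4]1(C)[N:5]=[N:10]2>>CC(C)(C)[c:3]1[c:4](C)[n:8][n:9][cH:11][cH:7]1.[N:10]#[N:5]`

`CC1=[CH:7][C@@H:11]2[N:9]=[N:8][C@@:4]1(C)[N:5]=[N:10]2>>Cc1[c:4](C)[n:8][n:9][cH:11][cH:7]1.[N:10]#[N:5]`

The pair shown is made of two reactions of a single class: from left to right as drawn, a retro-Diels-Alder loss of dinitrogen from the bicyclic adduct of an azine and an alkyne each time.

In the tert-butyl member and the methyl member alike, the left-hand side is one bicyclic molecule: the bridgehead carbons C4 and C11 are linked by a bridge of N5 and N10, a bridge of N8 and N9, and a bridge of two doubly bonded carbons, and C4 carries a methyl group. The right-hand side of each is two molecules: dinitrogen, made of N5 and N10, and a six-membered ring of four carbons and the two nitrogens N8 and N9. Two bonds are gone in each member, C4-N5 and N10-C11. No pair of atoms is bonded on the right that is unbonded on the left. What the right-hand side has instead is a triple bond in N5-N10, double on the left, and double-bond character in C4-N8, C11-N9 and C11-C7, each single on the left. The one changed group is a tert-butyl group in the tert-butyl member and a methyl group in the methyl member. On each side it stands on the carbon of the carbon bridge that is bonded to C4, labelled C3 in the tert-butyl member. That carbon is next to C4, an atom that loses a bond, and it stays next to C4 in the ring on the right.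

The reaction energies compared come from the single level B3LYP-D3(BJ)/def2-SVP, for the gas phase; structures are not part of the comparison: reactants and products are those of B3LYP-D3(BJ)/def2-SVP, and so are the harmonic frequencies; a reaction energy is, for both members, the difference between the separate, relaxed molecules of the two sides, left-hand side subtracted from right-hand side; lower means further towards the negative; at 1.0 kcal/mol or less apart, two reaction energies are too close to call; each free energy is that of ideal gases at 1 atm and 298.15 K; where one molecule becomes two, vibration is traded for the free motion of a further molecule, and the entropy so gained puts the reaction energy in free energy below the electronic one.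

For the reaction energy in electronic energy the calculation returns -57.8 kcal/mol for the tert-butyl member and -59.7 kcal/mol for the methyl member, so that the methyl member lies 1.9 kcal/mol lower.

In free energy, -70.9 kcal/mol is computed as the reaction energy of the tert-butyl member, -73.1 kcal/mol as that of the methyl member: a difference of 2.2 kcal/mol, and the methyl member lies lower.

The difference, the methyl member's reaction energy less the tert-butyl member's, is itself a reaction energy: that of a formal exchange, the methyl member's reaction run forwards and the tert-butyl member's run backwards.

From electronic energy to free energy, -13.1 kcal/mol is the shift of the tert-butyl member's reaction energy and -13.4 kcal/mol that of the methyl member's; the difference was -1.9 kcal/mol and becomes -2.2 kcal/mol: a change of 0.3 kcal/mol.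

Within the class (48 counted pairs from 35 reactions), the median shift of a reaction energy is 13.4 kcal/mol in size, the median change of a difference 0.2 kcal/mol; eight in ten differences change by 0.7 kcal/mol or less; of 26 pairs with a lower member in electronic energy, that member is still the lower in free energy in 26, the other one in none, and the call is too close in none; that count includes this pair.

On a further pair from this class, the difference in free energy can be put equal to the one in electronic energy, a rule that is off by 0.7 kcal/mol or less eight times out of ten; the lower member stays the lower in 26 of 26 pairs that can be ranked; one reaction energy alone shifts by 13.4 kcal/mol in the median, at least double the 0.2 kcal/mol of a difference; whether the harmonic treatment is right in itself, these counts do not say.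

Carried over unchanged, this pair's difference would be off by 0.3 kcal/mol, within the 0.7 kcal/mol allowed; the methyl member stays the lower member, in electronic energy and in free energy.

How often such an estimate holds was counted on some computed cases of the class; for further cases it may hold less often.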